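Which bonds have to be made and broken in `C[C@:7]1(CC#N)[CH:4]=[CH:5][S:8]1>>C/[C:7](CC#N)=[CH:4]\[CH:5]=[S:8]`? S8-C7 breaks, and that opens the ring. S8-C5 rises to a double bond, C4-C7 rises to a double bond, and C5-C4 drops to a single bond. The ring as drawn has four members, C7, C4, C5 and S8, and C7 carries the methyl group and the cyanomethyl group.

As drawn, from left to right, this step is a four-electron ring opening of a 2H-thiete.

A careful reader wants to know what stands behind any height given for this step. Where do the structures come from? The saddle point and the minima on both sides were optimised at B3LYP-D3(BJ)/def2-SVP, and every other level named below is a single point on those structures. That leaves several things open. How high is the barrier at the geometry's own level? What is the reaction energy there? And what do the other levels give for this same saddle point and these same minima?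

Energies are given in electronic energy at B3LYP-D3(BJ)/def2-SVP in the gas phase, unless something else is named, and a barrier is counted from the reactant at its lowest located minimum.

Start with the height of the saddle point above the ring. For this opening, the calculation gives a barrier in electronic energy above the reactant at its lowest located minimum at B3LYP-D3(BJ)/def2-SVP in the gas phase that comes to 26.2 kcal/mol. And the ring and the open chain, set side by side? Between them stands a reaction energy in electronic energy between the separate, relaxed molecules of the two sides at B3LYP-D3(BJ)/def2-SVP in the gas phase that comes to -8.1 kcal/mol.

The next level is the same one with the dispersion term left out. What has to be known now is the barrier with that term gone. The answer comes as a barrier in electronic energy above the reactant at its lowest located minimum at B3LYP/def2-SVP//B3LYP-D3(BJ)/def2-SVP in the gas phase that comes to 25.9 kcal/mol. For the two sides, the computed value is a reaction energy in electronic energy between the separate, relaxed molecules of the two sides at B3LYP/def2-SVP//B3LYP-D3(BJ)/def2-SVP in the gas phase that comes to -10.1 kcal/mol. What, then, does the term do to the barrier? At B3LYP-D3(BJ)/def2-SVP, in electronic energy, the D3(BJ) dispersion term moves the barrier, counted from the reactant at its lowest located minimum, by 0.3 kcal/mol, which counts as about the same.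

The next level changes the basis set alone. What does the saddle point come to there? The calculation has a barrier in electronic energy above the reactant at its lowest located minimum at B3LYP/6-31G(d)//B3LYP-D3(BJ)/def2-SVP in the gas phase that comes to 25.3 kcal/mol. The two sides stand at a reaction energy in electronic energy between the separate, relaxed molecules of the two sides at B3LYP/6-31G(d)//B3LYP-D3(BJ)/def2-SVP in the gas phase that comes to -11.2 kcal/mol. How large is the shift in the barrier? Set against B3LYP-D3(BJ)/def2-SVP, B3LYP/6-31G(d)//B3LYP-D3(BJ)/def2-SVP moves the barrier, counted from the reactant at its lowest located minimum, by 0.9 kcal/mol, which counts as about the same, both in electronic energy in the gas phase.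

Now a different functional on the basis set of the geometry's own level. What is the barrier on the same geometries? Here it is a barrier in electronic energy above the reactant at its lowest located minimum at PBE0-D3(BJ)/def2-SVP//B3LYP-D3(BJ)/def2-SVP in the gas phase that comes to 30.5 kcal/mol. Ring and open chain are separated by a reaction energy in electronic energy between the separate, relaxed molecules of the two sides at PBE0-D3(BJ)/def2-SVP//B3LYP-D3(BJ)/def2-SVP in the gas phase that comes to -3.2 kcal/mol. And the shift? Set against B3LYP-D3(BJ)/def2-SVP, PBE0-D3(BJ)/def2-SVP//B3LYP-D3(BJ)/def2-SVP raises the barrier, counted from the reactant at its lowest located minimum, by 4.3 kcal/mol, both in electronic energy in the gas phase.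

One level remains, and it changes functional and basis set at once. What does it give for the saddle point? The computed answer is a barrier in electronic energy above the reactant at its lowest located minimum at ωB97X-D/6-311+G(d,p)//B3LYP-D3(BJ)/def2-SVP in the gas phase that comes to 31.9 kcal/mol. For the two sides there is a reaction energy in electronic energy between the separate, relaxed molecules of the two sides at ωB97X-D/6-311+G(d,p)//B3LYP-D3(BJ)/def2-SVP in the gas phase that comes to -4.3 kcal/mol. The last thing to ask for is the shift in the barrier. Set against B3LYP-D3(BJ)/def2-SVP, ωB97X-D/6-311+G(d,p)//B3LYP-D3(BJ)/def2-SVP raises the barrier, counted from the reactant at its lowest located minimum, by 5.7 kcal/mol, both in electronic energy in the gas phase.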